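`O=[N+]([O-])c1cccc([C@@H:6]2[CH:7]=[CH:1][CH2:9]2)c1>>O=[N+]([O-])c1cccc(/[CH:6]=[CH:7]/[CH:1]=[CH2:9])c1`

`c1ccc(C[C@H:6]2[CH:7]=[CH:1][CH2:9]2)cc1>>c1ccc(C/[CH:6]=[CH:7]/[CH:1]=[CH2:9])cc1`

The two reactions drawn here belong to one class: read from left to right, each is an electrocyclic ring opening of a cyclobutene.

The two structures differ in one group, the substituent on C6: the 3-nitrophenyl member carries a 3-nitrophenyl group there, the benzyl member a benzyl group. In the 3-nitrophenyl member a benzene ring is bonded directly to C6, and its nitro group stands meta to that bond. In the benzyl member a methylene carbon links C6 to an unsubstituted phenyl ring. Each reactant is a monosubstituted cyclobutene with the ring atoms C6, C7, C1 and C9: C7 and C1 are joined by the ring double bond, C9 is a methylene carbon, and C6 is a stereocentre bearing one hydrogen. In both reactions C6-C9 breaks, which places the changed group on an atom that loses a bond, and no bond forms between atoms that were unbonded. C6-C7 rises to a double bond, C7-C1 drops to a single bond, and C1-C9 rises to a double bond. The products are open-chain conjugated dienes, with C9 as the terminal methylene and the C6-C7 double bond drawn trans. The diene of the 3-nitrophenyl member is bonded directly to the benzene ring; in that of the benzyl member the methylene carbon stands between diene and phenyl ring.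

At 1.0 kcal/mol or less a gap counts as too close to call; every barrier below is computed at B3LYP-D3(BJ)/def2-SVP in the gas phase; a barrier means, for both members, the height above the reactant at its lowest located minimum; each structure is optimised at B3LYP-D3(BJ)/def2-SVP, and the harmonic frequencies are computed on it at the same level; for the free energies every molecule counts as an ideal gas at 1 atm and 298.15 K.

In electronic energy one finds a barrier of 28.0 kcal/mol for the 3-nitrophenyl member and of 33.4 kcal/mol for the benzyl member; the 3-nitrophenyl member's is the lower by 5.4 kcal/mol.

In free energy the barrier is 26.7 kcal/mol for the 3-nitrophenyl member and 31.1 kcal/mol for the benzyl member; between the two lies a gap of 4.4 kcal/mol, the 3-nitrophenyl member being the lower.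

Going from electronic energy to free energy, the barrier of the 3-nitrophenyl member moves by -1.3 kcal/mol, that of the benzyl member by -2.3 kcal/mol; the benzyl member's barrier less the 3-nitrophenyl member's makes a gap of +5.4 kcal/mol before the change and of +4.4 kcal/mol after, a move of 1.0 kcal/mol.

Across 177 counted pairs of 120 reactions in this class, a gap moves by 0.4 kcal/mol in the median where a barrier moves by 1.7 kcal/mol (sizes alone), and by 0.7 kcal/mol or less in eight pairs of ten; counted over the 110 pairs whose gap is called in electronic energy: the same order in free energy in 100, the other order in none, too close to call in 10; this pair is among those counted.

When a further pair of the class is taken up, the gap in free energy is usually found within 0.7 kcal/mol of the gap in electronic energy; the barriers themselves move at least twice as far: 1.7 kcal/mol in the median against 0.4 kcal/mol; what is counted is how the change of the kind of energy carries through a pair, not the error of the harmonic treatment.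

This pair's own move of the gap, 1.0 kcal/mol, lies beyond the 0.7 kcal/mol of eight in ten; the 3-nitrophenyl member has the lower barrier in electronic energy and in free energy alike: the order holds.

How often such an estimate holds was counted on some computed cases of the class; for further cases it may hold less often.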